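Let us start at the board with the sulfoxide, `COC[S@:4](C)=O`. S4 carries a methyl group, a methoxymethyl group and one oxygen. Beside it we write the peracid, `C1CC1[C:8](=[O:1])[O:5][OH:7]`. C8 carries a cyclopropyl group and the carbonyl oxygen O1, and it is joined to O5. O5 is joined to O7, and O7 carries H7. On the right of the arrow we write `COC[S@:4](C)(=O)=[O:7]` and `C1CC1[C:8]([OH:1])=[O:5]`. S4 now bears two oxygens, O7 among them, along with the same methyl and methoxymethyl groups. C8 keeps the cyclopropyl group, with O5 as the carbonyl oxygen and with O1 now carrying the former H7.

Reading the two sides against each other, we see two bonds form and two break: S4-O7 forms, H7-O1 forms, O7-H7 breaks and O7-O5 breaks. O5-C8 rises to a double bond and C8-O1 drops to a single bond. As drawn, H7 moves from O7 to O1, and O7 moves from O5 to S4.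

As drawn, from left to right, this step is an oxidation of a sulfoxide to a sulfone by a peracid. The barrier is computed for the neutral sulfoxide and the neutral peracid in the gas phase, so it gives no rate, and this step alone does not show how a sulfoxide compares with its sulfide.

First our terms. The level is B3LYP-D3(BJ)/def2-SVP in the gas phase, the energies are given in electronic energy and a barrier is counted from the complex of the two partners, unless something else is named. By bond order is meant the Wiberg bond order in the IAO basis, by charge the IAO charge.

We follow four bonds by their labels: S4-O7, H7-O1, O7-H7 and O7-O5. In the calculation, once 2% of the stretch of the path in which the bonds change lies behind, the electronic energy at B3LYP-D3(BJ)/def2-SVP in the gas phase has come to 8.0 kcal/mol above the complex of the two partners; S4-O7 measures 2.61 Å (bond order 0.05), H7-O1 measures 1.84 Å (0.08), O7-H7 measures 0.99 Å (0.76), O7-O5 measures 1.44 Å (0.93).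

Now O7 is the atom to watch, with its bonds to O5 and to S4. Where does the transition state lie? The transition state comes at 45% of the stretch of the path in which the bonds change. The climb to that saddle point is a 15.7 kcal/mol barrier in electronic energy above the complex of the two partners at B3LYP-D3(BJ)/def2-SVP in the gas phase. Right beside it we set a 23.2 kcal/mol barrier in electronic energy above the complex of the two partners at ωB97M-V/def2-TZVP//B3LYP-D3(BJ)/def2-SVP in the gas phase. The path has a single stage.

How far have the bond changes come there? Judged by how far the bond changes have come at the transition state, 24% on average (under 40% early, over 60% late), the transition state is early; the per cent of the stretch says where it lies on the way, which is another measure. Which bond has come furthest at that point? At the transition state, O7-O5 is further along than S4-O7, and O7-O5 is further along than H7-O1 at the transition state. At the transition state, O7-H7 is less advanced than O7-O5.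

And do the bonds change together or one after the other? Along the path S4-O7 lags behind O7-O5, and along the path H7-O1 lags behind S4-O7. Along the path H7-O1 and O7-H7 change together. Where along the stretch does each bond reach its midpoint? O7-O5 is half changed at 49% of the stretch of the path in which the bonds change, and S4-O7 is half changed at 66% of that stretch. For the two bonds at H7, H7-O1 is half changed at 89% of that stretch, and O7-H7 is half changed at 90% of that stretch.

Once again we look at S4-O7, H7-O1, O7-H7 and O7-O5. On the computed path, once 99% of the stretch of the path in which the bonds change lies behind, the electronic energy at B3LYP-D3(BJ)/def2-SVP in the gas phase has come to 28.4 kcal/mol below the complex of the two partners; S4-O7 measures 1.62 Å (bond order 1.00), H7-O1 measures 1.05 Å (0.66), O7-H7 measures 1.56 Å (0.19), O7-O5 measures 2.34 Å (0.02). The path goes on beyond the point at 99% of that stretch: the energy there is still 32.2 kcal/mol above the minimum at the product end of the path. The step has a reaction energy that comes to -60.6 kcal/mol in electronic energy between the minima at the two ends of the path at B3LYP-D3(BJ)/def2-SVP in the gas phase. The def2-SVP basis is too small for the bonds of oxidised sulfur. On the same geometries the more reliable ωB97M-V/def2-TZVP gives this step a reaction energy of -76.5 kcal/mol.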